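`C1CCC([C:9]2([C:8](=[O:5])[N-:1][Br:6])CC2)C1`

Three bonds are on the whiteboard today: C9-N1 has to form, and C9-C8 and N1-Br6 have to break, in the step we draw as `C1CCC([C:9]2([C:8](=[O:5])[N-:1][Br:6])CC2)C1>>C1CCC([C:9]2([N:1]=[C:8]=[O:5])CC2)C1.[Br-:6]`. As drawn, from left to right, this step is a Hofmann rearrangement of an N-haloamide anion to an isocyanate and a halide ion.

Let us read the reactant, `[O:5]=[C:8]([N-:1][Br:6])[C:9]1(C2CCCC2)CC1`, slowly, atom by atom. The drawing holds a three-membered ring and a five-membered ring, joined by a single bond. N1 bears the formal negative charge, and it is bonded to Br6 and to C8. C8 carries O5 and is bonded to C9. On the right of the arrow we have `[O:5]=[C:8]=[N:1][C:9]1(C2CCCC2)CC1` and `[Br-:6]`: N1 now stands between C9 and C8, and Br6 stands alone as a bromide ion. C8-N1 rises to a double bond. O5 stays on C8 on both sides of the arrow. The two rings are there on both sides as well. C9 trades C8 for N1 as its partner, and N1 parts with Br6.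

We fix our terms now, and then we walk along the path. For the walk, what follows is electronic energy at B3LYP-D3(BJ)/ma-def2-SVP (with p functions on hydrogen) in a conductor-like polarizable continuum model of water, with each barrier counted from the minimum at the reactant end of the path, wherever nothing else is named; the geometries were optimised in that medium too. As for the bonds, by bond order is meant the Wiberg bond order in the IAO basis.

Where on the way does the transition state stand? 36% of the stretch of the path in which the bonds change lies before the transition state. We turn to C9, N1 and Br6: once 36% of the stretch of the path in which the bonds change lies behind, the electronic energy at B3LYP-D3(BJ)/ma-def2-SVP (with p functions on hydrogen) in a conductor-like polarizable continuum model of water has come to 13.6 kcal/mol above the minimum at the reactant end of the path; C9-N1 measures 2.02 Å (bond order 0.29), C9-C8 measures 1.66 Å (0.62), N1-Br6 measures 2.58 Å (0.31).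

How high is the climb? The calculation has a barrier that comes to 13.6 kcal/mol above the minimum at the reactant end of the path, in electronic energy at B3LYP-D3(BJ)/ma-def2-SVP (with p functions on hydrogen) in a conductor-like polarizable continuum model of water. Beside it stands a barrier that comes to 17.2 kcal/mol above the minimum at the reactant end of the path, in electronic energy at ωB97M-V/def2-TZVP//B3LYP-D3(BJ)/ma-def2-SVP (with p functions on hydrogen) in a conductor-like polarizable continuum model of water.

How far have the three bonds come at the transition state? At the transition state the three forming and breaking bonds stand, on average, at 42% of their change in bond order; under 40% counts as early and over 60% as late, so it is central; the per cent of the stretch measures something else, the place on the way.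

Which stands further along there, N1-Br6 or the two bonds at C9? At the transition state, C9-N1 is less advanced than N1-Br6, and N1-Br6 is further along than C9-C8 at the transition state.

And along the whole path, do the three bonds change together, or does N1-Br6 go its own way? Along the path N1-Br6 changes before C9-N1, and along the path N1-Br6 changes before C9-C8. Along the path the bonds change in one stage.

Then we stay with C9 and its two partners, C8 and N1: once 75% of the stretch of the path in which the bonds change lies behind, the electronic energy at B3LYP-D3(BJ)/ma-def2-SVP (with p functions on hydrogen) in a conductor-like polarizable continuum model of water has come to 15.5 kcal/mol below the minimum at the reactant end of the path; C9-N1 measures 1.58 Å (bond order 0.79), C9-C8 measures 2.00 Å (0.12), N1-Br6 measures 3.01 Å (0.01). The point at 75% of that stretch is not the path's end: its energy stands 31.3 kcal/mol above the minimum at the product end of the path. The step carries a reaction energy that comes to -46.8 kcal/mol between the minima at the two ends of the path, in electronic energy at B3LYP-D3(BJ)/ma-def2-SVP (with p functions on hydrogen) in a conductor-like polarizable continuum model of water.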